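I start from the drawing: `COC(=O)[C:8](C#N)=[N+:4]=[N-:9].CS(=O)(=O)[C:2]#[N:1]>>COC(=O)[C@@:8]1(C#N)[N:4]=[N:9][N:1]=[C:2]1S(C)(=O)=O`. Two bonds have to form, C8-C2 and N9-N1. No bond breaks as drawn. C8-N4 drops to a single bond. C2-N1 drops to a double bond.

As drawn, from left to right, this step is a 1,3-dipolar cycloaddition of a diazo compound to a cyano group.

Partner A is `COC(=O)[C:8](C#N)=[N+:4]=[N-:9]`, which bears N4, C8 and N9, and partner B is `CS(=O)(=O)[C:2]#[N:1]`, which bears N1 and C2. In partner A, C8 and N9 are the two ends of the chain, with N4 between them. In partner B, C2 and N1 share the triple bond. Now the neighbours. C8 carries an ester group and a cyano group. C2 carries a methylsulfonyl group. The new ring holds three nitrogens and two carbons.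

So I have questions. Do the two new bonds form in one go, or does an intermediate sit between? Which of them moves first? Which partner hands over electrons? What does it cost to bend each partner? How high is the climb?

I fix my yardstick. Charges are IAO charges and bond orders are Wiberg bond orders in the IAO basis, at B3LYP-D3(BJ)/def2-SVP. I take the sequence now. Along the path the bonds change in one stage. Along the path C8-C2 changes before N9-N1.

What does the saddle point look like? The optimised structure has C8-C2 at 1.94 Å and N9-N1 at 2.25 Å at the transition state. At the end of the path I find a C8-C2 distance of 1.51 Å at the product end of the path and an N9-N1 distance of 1.48 Å.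

How far has each new bond come? I read a C8-C2 bond order of 0.46 at the transition state and an N9-N1 bond order of 0.28. C8-C2 has covered 49% of the way to its product bond order, and N9-N1 has covered 29% of the way to its product bond order. For the old bonds I have a C8-N4 bond order of 1.08 and a C2-N1 bond order of 2.45. This is an early transition state.

Now the electrons. Partner A has given up 0.21 e of charge at the transition state, and partner B has taken up 0.21 e of charge at the transition state. At the atom level I set N1 with a charge of -0.14 e at the reactant end of the path beside N1 with a charge of -0.27 e at the transition state.

Next comes the energy. The level is ωB97M-V/def2-TZVP//B3LYP-D3(BJ)/def2-SVP in the gas phase, the energies are given in electronic energy and a barrier is counted from the complex of the two partners, unless something else is named. The calculation gives a barrier of 26.9 kcal/mol above the complex of the two partners, in electronic energy at ωB97M-V/def2-TZVP//B3LYP-D3(BJ)/def2-SVP in the gas phase.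

What does the bending cost? The electronic distortion energy of partner A at B3LYP-D3(BJ)/def2-SVP in the gas phase, 26.3 kcal/mol, is larger than that of partner B, 10.4 kcal/mol. I count the whole balance against the separated molecules: the 26.3 kcal/mol of electronic energy to distort partner A, the 10.4 kcal/mol of electronic energy to distort partner B and the electronic interaction energy of -25.1 kcal/mol between them add up to the barrier of 11.6 kcal/mol in electronic energy above the separated molecules at B3LYP-D3(BJ)/def2-SVP in the gas phase.

Where does the step end? The path closes with a reaction energy of 3.0 kcal/mol between the minima at the two ends of the path, in electronic energy at ωB97M-V/def2-TZVP//B3LYP-D3(BJ)/def2-SVP in the gas phase.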